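The 1,3-dioxolan-2-yl member: `O=[C:1]([CH:3]=[N+:5]=[N-:6])[CH2:7]C1OCCO1>>[N:6]#[N:5].O=[C:1]=[CH:3][CH2:7]C1OCCO1`. The propyl member: `CCC[CH2:7][C:1](=O)[CH:3]=[N+:5]=[N-:6]>>CCC[CH2:7][CH:3]=[C:1]=O.[N:5]#[N:6]`. Taken from left to right as drawn, each of the two reactions is a Wolff rearrangement.

Same in both: the left-hand side is one molecule, a diazo ketone. Its carbonyl carbon C1 is joined to C3 and to the methylene carbon C7, C3 carries N5, and N5 carries N6. The right-hand side is two molecules: dinitrogen, made of N5 and N6, and a ketene, in which C1 stands between its oxygen and C3. The new bond is C7-C3. C7-C1 breaks and C3-N5 breaks. C1-C3 rises to a double bond, and N5-N6, drawn double on the left-hand side, is triple on the right-hand side.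

The one group that differs is the substituent on C7: a 1,3-dioxolan-2-yl group in the 1,3-dioxolan-2-yl member, a propyl group in the propyl member. The 1,3-dioxolan-2-yl group is a five-membered ring with two oxygens, both bonded to the ring carbon that carries the attachment; the propyl group is an open chain of three carbons. On both sides of both reactions the group stands directly on C7, so it sits on an atom whose bonds change.

The same structures, those optimised at B3LYP-D3(BJ)/def2-SVP, are used at both levels; neither the kind of energy nor the medium changes: each number is an electronic reaction energy in the gas phase; which member has the lower, that is the more negative, reaction energy is said only for differences above 1.0 kcal/mol; one definition serves both members: right-hand side less left-hand side, taken between the separate, relaxed molecules of the two sides. At B3LYP/def2-SVP, -26.1 kcal/mol is computed as the reaction energy of the 1,3-dioxolan-2-yl member, -24.0 kcal/mol as that of the propyl member; the 1,3-dioxolan-2-yl member's reaction energy is the lower of the two, by 2.1 kcal/mol. At B3LYP-D3(BJ)/def2-SVP the 1,3-dioxolan-2-yl member shows a reaction energy of -23.7 kcal/mol, the propyl member one of -21.2 kcal/mol: a difference of 2.5 kcal/mol, and the 1,3-dioxolan-2-yl member lies lower. The difference, the propyl member's reaction energy less the 1,3-dioxolan-2-yl member's, is itself a reaction energy: that of a formal exchange, the propyl member's reaction run forwards and the 1,3-dioxolan-2-yl member's run backwards. Between B3LYP/def2-SVP and B3LYP-D3(BJ)/def2-SVP the shifts in reaction energy are +2.4 kcal/mol for the 1,3-dioxolan-2-yl member, +2.8 kcal/mol for the propyl member: the difference goes from +2.1 kcal/mol to +2.5 kcal/mol, a change of 0.4 kcal/mol. The count for this class covers 135 pairs built from 108 reactions: 0.5 kcal/mol is the median size of a difference's change, 2.8 kcal/mol that of a reaction energy's shift; in eight pairs out of ten the change is 0.9 kcal/mol or less; a lower member is named at B3LYP/def2-SVP in 73 pairs; at B3LYP-D3(BJ)/def2-SVP that member stays lower in 49, gives way in none, and the call is too close in 24; this pair was itself counted for the class. For one more pair from the class, estimate the difference at B3LYP-D3(BJ)/def2-SVP by the one at B3LYP/def2-SVP; eight times out of ten the two lie within 0.9 kcal/mol; the lower member stays the lower in 49 of 73 pairs that can be ranked; for a single reaction energy the median shift is 2.8 kcal/mol: at least twice a difference's 0.5 kcal/mol; whether either level is right in itself, these counts do not say. For this pair the rule is off by 0.4 kcal/mol, a miss within the 0.9 kcal/mol that covers eight pairs in ten; the ranking is the same both times: the 1,3-dioxolan-2-yl member lies lower at B3LYP/def2-SVP and at B3LYP-D3(BJ)/def2-SVP.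

How often such an estimate holds was counted on some computed cases of the class; for further cases it may hold less often.

With the geometries unchanged, a better level, ωB97M-V/def2-TZVP, gives reaction energies of -35.3 kcal/mol for the 1,3-dioxolan-2-yl member and -32.1 kcal/mol for the propyl member.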